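Two bonds form and two break in `C[CH2:9][OH:8].COc1ccccc1C[CH:3]=[O:2]>>C[CH:9]=[O:8].COc1ccccc1C[CH2:3][OH:2]`: H9-C3 and H8-O2 form, H9-C9 and O8-H8 break. Read off the drawing, H9 passes from C9 to C3, and H8 passes from O8 to O2. C9-O8 rises to a double bond, and C3-O2 drops to a single bond. C3 and O2 are the carbonyl group of the second molecule, whose methylene group joins C3 to a benzene ring with a methoxy group on the neighbouring ring carbon. As drawn, from left to right, this step is an uncatalysed transfer of two hydrogens from an alcohol to a carbonyl group.

What has to be known before anyone quotes a barrier for this step? First, where the structures come from. The saddle point and the minima on both sides were optimised at B3LYP-D3(BJ)/def2-SVP, and every other level here is a single point on those geometries. Second, how high the saddle point stands. Third, what that height reads at each further level. A sceptic accepts no barrier that comes without its level.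

What follows is electronic energy at B3LYP-D3(BJ)/def2-SVP in the gas phase, with each barrier counted from the separated molecules, wherever nothing else is named. So how high is the saddle point at the geometry's own level? The calculation finds a barrier of 18.1 kcal/mol at B3LYP-D3(BJ)/def2-SVP in the gas phase, in electronic energy, above the separated molecules. What do the single points report for the same structures? The first of them brings a barrier of 24.8 kcal/mol at M06-2X/6-31G(d)//B3LYP-D3(BJ)/def2-SVP in the gas phase, in electronic energy, above the separated molecules. The second brings a barrier of 25.7 kcal/mol at ωB97X-D/6-311+G(d,p)//B3LYP-D3(BJ)/def2-SVP in the gas phase, in electronic energy, above the separated molecules.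

The barrier is one end of the question; what about the balance between the two sides of the step? The geometry's own level has a -2.2 kcal/mol reaction energy at B3LYP-D3(BJ)/def2-SVP in the gas phase, in electronic energy, between the separate, relaxed molecules of the two sides. Next stands a -2.2 kcal/mol reaction energy at M06-2X/6-31G(d)//B3LYP-D3(BJ)/def2-SVP in the gas phase, in electronic energy, between the separate, relaxed molecules of the two sides. Then comes a -2.0 kcal/mol reaction energy at ωB97X-D/6-311+G(d,p)//B3LYP-D3(BJ)/def2-SVP in the gas phase, in electronic energy, between the separate, relaxed molecules of the two sides.

How large is the gap between each single-point barrier and the barrier at the geometry's own level? Take the levels in the same order. From B3LYP-D3(BJ)/def2-SVP to M06-2X/6-31G(d)//B3LYP-D3(BJ)/def2-SVP the barrier, counted from the separated molecules, rises by 6.7 kcal/mol; both barriers are in electronic energy in the gas phase. From B3LYP-D3(BJ)/def2-SVP to ωB97X-D/6-311+G(d,p)//B3LYP-D3(BJ)/def2-SVP the barrier, counted from the separated molecules, rises by 7.6 kcal/mol; both barriers are in electronic energy in the gas phase.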